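The step as drawn is `N#[C:7][NH:1]C/[CH:9]=[N:8]/O>>N#[C:7][N:8](O)[CH:9]1C[NH:1]1`. The forecaster thought of a cyano group walking from one nitrogen to another. In the reactant C7, the carbon of the cyano group, sits on N1. N1 is joined through a methylene carbon to C9, and C9 carries a double bond to N8, which bears the hydroxy group. In the product C7 sits on N8 beside that hydroxy group, and N1 has closed onto C9 to make a three-membered ring with the methylene carbon. Two bonds form, N8-C7 and N1-C9, and one breaks, N1-C7, while C9-N8 drops to a single bond.

The forecaster pictured C7 bridging the two nitrogens and N1 reaching for C9. The forecaster thought the cyano group a good migrating group. It reasoned that the linear unit could sit between two nitrogens at small cost. The forecaster judged that a small forming ring and a group spanning two centres would still weigh on the barrier. It reasoned that the product would carry a three-membered ring and would lose the conjugation of the reactant. It argued that the step should therefore be uphill. The forecaster reasoned that an uphill step should have a transition state that looks like the product. One would expect N1-C7 to be largely broken at that point. There N8-C7 should be fairly advanced and N1-C9 should be on its way to closing the ring. For C7 the forecaster expected partial bonds of roughly equal size to both nitrogens. The forecaster expected N8-C7 to be somewhat shorter than N1-C7 because the transition state would be late. It concluded that the small ring and the lost conjugation should decide the height of the barrier.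

Start with the bond that breaks. The calculation has N1-C7 at 1.34 Å at the reactant end of the path and N1-C7 at 1.60 Å at the transition state. The forecast of 2.05 Å for N1-C7 is 0.45 Å longer than the calculated value.

Next comes the bond that the cyano carbon makes to the other nitrogen. The optimised structures give N8-C7 at 1.35 Å at the product end of the path and N8-C7 at 1.57 Å at the transition state. The forecast of 1.95 Å for N8-C7 is 0.38 Å longer than the calculated value.

The third bond closes the three-membered ring. The path takes it through N1-C9 at 1.70 Å and on to N1-C9 at 1.45 Å at the product end of the path. N1-C9 at the transition state, 1.70 Å, is longer than N8-C7, 1.57 Å.

How far has each bond come at the saddle point? By bond order is meant the Wiberg bond order in the IAO basis, by charge the IAO charge, at B3LYP-D3(BJ)/def2-SVP. The computed structure shows N1-C9 with a bond order of 0.65 at the transition state, N8-C7 with a bond order of 0.74 and N1-C7 with a bond order of 0.70. Beside them stands C9-N8 with a bond order of 1.17. N1-C9 has covered 65% of the way to its product bond order, and N8-C7 has covered 64% of the way to its product bond order. N1-C9 and N8-C7 are about equally far along at the transition state. N1-C7 has covered 42% of the way to its product bond order at the transition state. On average the three forming and breaking bonds stand at 57% of their change in bond order. The blind forecast that the transition state would be late does not hold: this is a central transition state. Along the path the bonds change in one stage.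

What do the two atoms of the ring closure carry? The calculation places -0.34 e on N1 at the reactant end of the path, then -0.28 e on N1 at the transition state. For the carbon partner the values are -0.01 e on C9 at the reactant end of the path, then 0.11 e on C9 at the transition state.

The energy comes last. Energies are given in electronic energy at ωB97M-V/def2-TZVP//B3LYP-D3(BJ)/def2-SVP in the gas phase, unless something else is named, and a barrier is counted from the minimum at the reactant end of the path. The step comes with a reaction energy of 26.2 kcal/mol in electronic energy between the minima at the two ends of the path at ωB97M-V/def2-TZVP//B3LYP-D3(BJ)/def2-SVP in the gas phase. Now the climb itself. With the saddle point and the minima on both sides kept as optimised at B3LYP-D3(BJ)/def2-SVP, the barrier in electronic energy above the minimum at the reactant end of the path in the gas phase comes to 84.6 kcal/mol at B3LYP-D3(BJ)/def2-SVP, 82.9 kcal/mol at M06-2X/def2-TZVP and 82.3 kcal/mol at ωB97M-V/def2-TZVP. The blind forecast of 48.0 kcal/mol for the barrier in electronic energy above the minimum at the reactant end of the path at ωB97M-V/def2-TZVP//B3LYP-D3(BJ)/def2-SVP in the gas phase lies 34.3 kcal/mol under the calculated value.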